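What exactly changes in this step, atom by atom, and what margin belongs on its numbers? Start from the drawing and the groups on its reacting atoms: `COC(=O)[C:5]1=[C:6](C)[O:10][C:9](=[O:4])[C:3]1=[O:1]>>COC(=O)[C:5]([C:6](C)=[O:10])=[C:3]=[O:1].[C-:9]#[O+:4]`.

The step drawn here, read from left to right, is a loss of carbon monoxide from a furan-2,3-dione to an alpha-oxoketene.

On the left, C5 bears the methyl ester group and C6 bears a methyl group, while C3 carries O1 as a ketone and C9 carries O4 as a carbonyl. In `COC(=O)[C:5]1=[C:6](C)[O:10][C:9](=[O:4])[C:3]1=[O:1]` these four carbons and O10 make up a five-membered ring, with C5 double-bonded to C6, and O10 bonded to both C6 and C9. On the right stand two separate molecules. In `COC(=O)[C:5](=[C:3]=[O:1])[C:6](C)=[O:10]` the ring is gone, and C5 carries the ester group, an acetyl group made of C6, its methyl and O10, and the ketene unit of C3 and O1. The other molecule, `[C-:9]#[O+:4]`, is carbon monoxide: C9 and O4 joined by a triple bond, with a formal negative charge on C9 and a formal positive charge on O4. Two bonds break, O10-C9 and C9-C3. No bond joins a new pair of atoms. Among atoms that stay bonded, O10-C6 rises to a double bond, C3-C5 rises to a double bond, and C5-C6 drops to a single bond.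

A reaction energy is the difference between the separate, relaxed molecules of the two sides; only the level of the energy changes: the geometries are those of B3LYP-D3(BJ)/def2-SVP; the comparison is of electronic energies in the gas phase.

The reaction energy of this step is 19.5 kcal/mol at B3LYP-D3(BJ)/def2-SVP, 12.8 kcal/mol at B3LYP-D3(BJ)/def2-TZVP; that is a shift of -6.7 kcal/mol.

Within the class, over 350 counted steps, the shift has a median of -6.6 kcal/mol, eight of ten from -7.7 kcal/mol to -6.1 kcal/mol; among those counted, this step lies inside that span.

Given a further step of the class, the estimate of the reaction energy at B3LYP-D3(BJ)/def2-TZVP is the value at B3LYP-D3(BJ)/def2-SVP less 6.6 kcal/mol, give or take 1.1 kcal/mol, as far as that span reaches from the median; it is the shift's spread that the margin measures: how near either level comes to the true value is another matter.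

For this step the rule yields 19.5 kcal/mol less 6.6 kcal/mol, that is 12.9 kcal/mol, where B3LYP-D3(BJ)/def2-TZVP gives 12.8 kcal/mol, 0.1 kcal/mol away, inside the margin.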